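Let us put the step on the board and take our time with it: `F/[CH:9]=[CH:3]/[CH:6]=[CH2:7].CC(C)C(=O)[CH:5]=[CH2:8]>>CC(C)C(=O)[C@@H:5]1[CH2:7][CH:6]=[CH:3][C@@H:9](F)[CH2:8]1`.

The forecaster reasoned that the ketone group would make C8 the more electron-poor carbon of its double bond. The bond to C8 should then be the more advanced one at the transition state, with C9-C8 shorter than C7-C5. The fluorine on C9 was thought to polarize the diene only modestly. The forecaster judged the placing of fluorine and ketone across the new ring to be the less matched pairing, and that should raise the barrier and dampen the difference between the two new bonds. The price of the barrier should lie in distorting both molecules toward the ring, offset by the donation of the diene into the vinyl ketone. The forecaster concluded with one figure for the barrier, one length for each new bond and a transition state that would be central.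

Now we leave that reasoning and read the drawing slowly. As drawn, from left to right, this step is a Diels-Alder reaction. Partner A is `[CH2:7]=[CH:6]/[CH:3]=[CH:9]/F`, which bears C3, C6, C7 and C9, and partner B is `[CH2:8]=[CH:5]C(=O)C(C)C`, which bears C5 and C8. C7 and C9 are the two ends of the four-carbon chain, and C5 and C8 are the two carbons of the vinyl group. Two bonds form, C7-C5 and C9-C8. C6-C3 rises to a double bond, C7-C6 and C3-C9 drop to a single bond, and C5-C8 drops to a single bond as well. The drawn product is a six-membered ring running C5, C7, C6, C3, C9, C8, with fluorine on C9 and the ketone group on C5. The transition state we are looking at is the exo one, and its reacting atoms form a ring of six atoms. The carbonyl group on C5 is s-cis: its oxygen stands on the same side of its bond to C5 as the double bond C5-C8.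

We begin at the saddle point, which the calculation characterises by a single imaginary frequency of 460i cm-1. Along the path the bonds change in one stage. Let us take the two new bonds one at a time. The optimised structure has C7-C5 at 2.47 Å at the transition state. The forecast of 2.32 Å for C7-C5 was 0.15 Å too short, which counts as a hit. Across the ring we write down C9-C8 at 2.07 Å. The forecast of 2.18 Å for C9-C8 was 0.11 Å too long, which counts as a hit. Beside these two entries we put C7-C5 at 1.54 Å at the product end of the path and C9-C8 at 1.53 Å. Back to the vibration for a moment: of the stretching of the two forming bonds in the imaginary mode, C7-C5 makes up 34%, and of the stretching of the two forming bonds in the imaginary mode, C9-C8 makes up 66%.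

Lengths alone leave us wanting a second measure. Charges are IAO charges and bond orders are Wiberg bond orders in the IAO basis, at B3LYP-D3(BJ)/def2-SVP. With that settled, we ask how far the two new bonds have come. The structure carries a bond order of 0.26 for C7-C5 at the transition state and a bond order of 0.43 for C9-C8. C7-C5 has covered 27% of the way to its product bond order, and C9-C8 has covered 43% of the way to its product bond order. On average the two forming bonds stand at 35% of their change in bond order. The blind forecast that the transition state would be central does not hold: this is an early transition state.

Next we go round the remaining bonds of the ring. Along the four-carbon chain we find a bond order of 1.36 for C6-C3 at the transition state, a bond order of 1.57 for C7-C6 and a bond order of 1.41 for C3-C9. Partner B shows a bond order of 1.46 for C5-C8. We also ask what each partner holds in charge. Partner A has given up 0.09 e of charge at the transition state, and partner B has taken up 0.09 e of charge at the transition state.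

Now we are ready for energies. Energies are given in electronic energy at ωB97M-V/def2-TZVP//B3LYP-D3(BJ)/def2-SVP in the gas phase and a barrier is counted from the separated molecules, unless something else is named. We split the climb into its parts, one line on the board for each. Partner A carries an electronic distortion energy of partner A of 18.5 kcal/mol at B3LYP-D3(BJ)/def2-SVP in the gas phase. Partner B carries an electronic distortion energy of partner B of 8.9 kcal/mol at B3LYP-D3(BJ)/def2-SVP in the gas phase. Their contact brings an electronic interaction energy of -18.3 kcal/mol between the two distorted partners at the transition state at B3LYP-D3(BJ)/def2-SVP in the gas phase. The 18.5 kcal/mol of electronic energy to distort partner A, the 8.9 kcal/mol of electronic energy to distort partner B and the electronic interaction energy of -18.3 kcal/mol between them add up to the barrier of 9.1 kcal/mol in electronic energy above the separated molecules at B3LYP-D3(BJ)/def2-SVP in the gas phase.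

Two entries remain on the board. From one end of the step to the other, the calculation has a reaction energy of -49.1 kcal/mol at ωB97M-V/def2-TZVP//B3LYP-D3(BJ)/def2-SVP in the gas phase, in electronic energy, between the separate, relaxed molecules of the two sides. For the height of the climb, we close with a 15.8 kcal/mol barrier at ωB97M-V/def2-TZVP//B3LYP-D3(BJ)/def2-SVP in the gas phase, in electronic energy, above the separated molecules. The blind forecast of 20.5 kcal/mol for the barrier in electronic energy above the separated molecules at ωB97M-V/def2-TZVP//B3LYP-D3(BJ)/def2-SVP in the gas phase was 4.7 kcal/mol too high.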